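In `C[N-:8][N+:5]#[C:7]C(F)(F)F` the terminal nitrogen N8 carries a methyl group and the formal negative charge, its neighbour N5 carries the formal positive charge, and C7 bears the trifluoromethyl group. In `C[C:3]#[C:2]Br` the triple bond joins C3, which bears a methyl group, to C2, which bears bromine. C7-C2 and N8-C3 form in the same step, and the product `Cc1c(Br)c(C(F)(F)F)nn1C` is a ring of five atoms.

From these structures the forecaster reasoned that the trifluoromethyl group would make C7 a good electrophilic site. It reasoned that bromine would polarise the alkyne and match C2 to C7. The methyl on N8, the bromine on C2 and the bending of the alkyne at both ends were expected to add some cost. Still, the forecaster judged the three-atom component highly reactive. For the reaction energy, the forecaster reasoned that two pi bonds would be traded for two sigma bonds. It also expected a charge-separated reactant to give a neutral ring, and that the step would run downhill.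

How high, then, is the climb to the saddle point? The level is ωB97M-V/def2-TZVP//B3LYP-D3(BJ)/def2-SVP in the gas phase and the energies are given in electronic energy, unless something else is named; a barrier is counted from the separated molecules. For this step the calculation gives a 10.8 kcal/mol barrier in electronic energy above the separated molecules at ωB97M-V/def2-TZVP//B3LYP-D3(BJ)/def2-SVP in the gas phase. The blind forecast of 11.0 kcal/mol for the barrier in electronic energy above the separated molecules at ωB97M-V/def2-TZVP//B3LYP-D3(BJ)/def2-SVP in the gas phase was 0.2 kcal/mol too high, which counts as a hit. The whole step comes out with a reaction energy in electronic energy between the separate, relaxed molecules of the two sides at ωB97M-V/def2-TZVP//B3LYP-D3(BJ)/def2-SVP in the gas phase that comes to -120.6 kcal/mol. As for the reaction energy, the blind forecast of -74.0 kcal/mol for the reaction energy in electronic energy between the separate, relaxed molecules of the two sides at ωB97M-V/def2-TZVP//B3LYP-D3(BJ)/def2-SVP in the gas phase was 46.6 kcal/mol too high.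

The start of the count is a choice of its own. For the same saddle point the computed climb is a 14.5 kcal/mol barrier in electronic energy above the complex of the two partners at ωB97M-V/def2-TZVP//B3LYP-D3(BJ)/def2-SVP in the gas phase.

The level of theory is the other setting to vary, while the structures stay as they are. The barrier in electronic energy above the separated molecules in the gas phase, always with the saddle point and the minima on both sides as optimised at B3LYP-D3(BJ)/def2-SVP, comes to 6.4 kcal/mol at B3LYP-D3(BJ)/def2-SVP, 6.8 kcal/mol at PBE0-D3(BJ)/def2-SVP, 9.4 kcal/mol at PBE0-D3(BJ)/def2-TZVP, 9.8 kcal/mol at ωB97X-D/def2-SVP and 10.8 kcal/mol at ωB97M-V/def2-TZVP. Each alternative can then be set against the level of the geometries. Going from B3LYP-D3(BJ)/def2-SVP to PBE0-D3(BJ)/def2-SVP//B3LYP-D3(BJ)/def2-SVP, in electronic energy in the gas phase, moves the barrier, counted from the separated molecules, by 0.3 kcal/mol, which counts as about the same. Next, going from B3LYP-D3(BJ)/def2-SVP to PBE0-D3(BJ)/def2-TZVP//B3LYP-D3(BJ)/def2-SVP, in electronic energy in the gas phase, raises the barrier, counted from the separated molecules, by 3.0 kcal/mol. Likewise, going from B3LYP-D3(BJ)/def2-SVP to ωB97X-D/def2-SVP//B3LYP-D3(BJ)/def2-SVP, in electronic energy in the gas phase, raises the barrier, counted from the separated molecules, by 3.4 kcal/mol.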